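`Fc1ccc([C:7]#[N+:2][O-:5])cc1.C/[CH:4]=[CH:1]/C>>C[C@@H:4]1[C:7](c2ccc(F)cc2)=[N:2][O:5][C@H:1]1C`

`Fc1ccc([C:7]#[N+:2][O-:5])cc1.C/[CH:1]=[CH:4]/C(F)(F)F>>C[C@H:1]1[O:5][N:2]=[C:7](c2ccc(F)cc2)[C@@H:4]1C(F)(F)F`

Each of the two reactions drawn here, read from left to right, is a 1,3-dipolar cycloaddition of a nitrile oxide to an alkene.

The methyl member and the trifluoromethyl member start from one and the same nitrile oxide. Its para-fluorophenyl ring stands on C7, C7 is triply bonded to N2, and N2 is bonded to O5; N2 bears the formal positive charge and O5 the formal negative charge. Each alkene partner has a trans double bond between C4 and C1, and in each C1 carries a methyl group and one hydrogen.

In both reactions two bonds form, C7-C4 and O5-C1, and no bond breaks. C7-N2 drops to a double bond, and C4-C1 drops to a single bond.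

The one group that is changed stands on C4, which also carries one hydrogen. In the methyl member that group is a methyl group, and the alkene carries the same group at each end. In the trifluoromethyl member it is a trifluoromethyl group, and the two ends of the alkene differ. In both members the group is attached directly to an atom that gains a bond, the carbon that becomes bonded to C7.

Each product is a neutral five-membered ring of C7, N2, O5, C1 and C4, with the para-fluorophenyl ring on C7. C1 and C4 are drawn as stereocentres. The product of the methyl member has methyl groups on both of these ring carbons; the product of the trifluoromethyl member has a methyl group on C1 and a trifluoromethyl group on C4.

Both kinds of energy rest on the geometries computed at B3LYP-D3(BJ)/def2-SVP, and the harmonic frequencies are computed there too; for either member a barrier is the height above the separated molecules; two barriers that lie 1.0 kcal/mol or less apart count as too close to call; all barriers here come from one level, B3LYP-D3(BJ)/def2-SVP, in the gas phase; 298.15 K and 1 atm, ideal gas, are the conditions of the free energies; from two separated molecules a barrier in free energy also counts the free motion that is lost when the two move as one at the saddle point, which the electronic energy leaves out.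

The barriers in electronic energy are 9.9 kcal/mol for the methyl member and 8.3 kcal/mol for the trifluoromethyl member, a gap of 1.6 kcal/mol with the trifluoromethyl member as the lower.

For the methyl member the barrier in free energy is 22.3 kcal/mol, for the trifluoromethyl member it is 21.0 kcal/mol; the trifluoromethyl member's is the lower by 1.3 kcal/mol.

The barriers move by +12.4 kcal/mol for the methyl member and by +12.7 kcal/mol for the trifluoromethyl member between electronic energy and free energy; the trifluoromethyl member's barrier less the methyl member's makes a gap of -1.6 kcal/mol before the change and of -1.3 kcal/mol after, a move of 0.3 kcal/mol.

Among 781 counted pairs that 884 reactions of the class form, the same change of the kind of energy moves a barrier by 13.0 kcal/mol in the median and a pair's gap by 0.4 kcal/mol, sizes without sign; eight of ten gaps move by 0.8 kcal/mol or less; the order that is called in electronic energy, in 445 pairs, stands in free energy in 367, is turned round in none and is too close to call in 78; the count takes in this pair too.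

Turning to a further pair of the class, the gap in electronic energy stands for the gap in free energy, give or take 0.8 kcal/mol in eight cases of ten; the barriers themselves move at least twice as far: 13.0 kcal/mol in the median against 0.4 kcal/mol; what is counted is what the change of the kind of energy does to a pair's gap, not the error of the harmonic treatment.

With 0.3 kcal/mol, the move of this pair's gap lies within the allowance of 0.8 kcal/mol; the order of the two holds, with the trifluoromethyl member the lower in electronic energy as in free energy.

How often such an estimate holds was counted on some computed cases of the class; for further cases it may hold less often.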